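`CC(C)[BH-:3](C(C)C)[N+:1](C)=[CH2:8]`

The bonds to be made and broken both end at H3, in this reaction: `CC(C)[BH-:3](C(C)C)[N+:1](C)=[CH2:8]>>CC(C)[B:3](C(C)C)[N:1](C)[CH3:8]`. The reactant is one molecule, with boron and nitrogen already joined. B3 is bonded to N1, carries a formal negative charge, and bears H3 and two isopropyl groups, each attached through its central carbon, which carries two methyl groups of its own. N1 carries a formal positive charge and bears a methyl group and C8, to which it is drawn with a double bond. C8 is a methylene end with two hydrogens and no other substituent. B3 and C8 are both neighbours of N1, and H3 passes from the one neighbour to the other: H3-C8 forms and B3-H3 breaks in the same step, and C8-N1 drops to a single bond. The product is a neutral aminoborane in which the formal charges on B3 and N1 are gone; B3 now bears only its two isopropyl groups and N1, and C8, with the former H3 as its third hydrogen, has become a second methyl group on N1. We have computed 57 reactions of this reaction's class ourselves and counted them into a card (a summary in numbers, counted over reactions of one class); as drawn, each of them is a hydride shift from boron to carbon in the Lewis adduct of a borane and an imine; without exception they start from the adduct of borane, dimethylborane, or another borane with a hydrogen on boron, and the N-methylimine of cyclobutanone, an imine of formaldehyde, an imine of acetone, or an N-methyl ketimine with two identical carbon groups on the imine carbon, and have their barrier counted from that adduct, not from the free reactants. Measured from the minimum at the reactant end of the path, every barrier here is an electronic energy at ωB97M-V/def2-TZVP//B3LYP-D3(BJ)/def2-SVP in the gas phase. With 25.1 kcal/mol as their median, eight of ten of the card's barriers fall between 20.9 kcal/mol and 28.8 kcal/mol. On its own members, one left out at a time, the card's estimate errs by 2.6 kcal/mol on the mean and stays within two kcal/mol for 49% of them. The other members' median gives this reaction 25.0 kcal/mol. This reaction's calculated barrier is 28.1 kcal/mol. The range of eight in ten of the card's barriers has this one inside it. The estimate missed by 3.1 kcal/mol, too low; that is about as large as the card's mean error of 2.6 kcal/mol. At the saddle point, H3-C8 spans 1.88 Å to 1.99 Å over the card's middle eight tenths, is estimated at 1.93 Å and calculated at 1.88 Å; B3-H3 spans 1.25 Å to 1.27 Å over the card's middle eight tenths, is estimated at 1.26 Å and calculated at 1.27 Å.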